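Four bonds to hydrogen are in play in `F[C:5]1=[CH:12][CH2:6][CH2:3][CH:11]=[CH:8]1.N#C/[CH:9]=[CH:13]\C#N>>F[c:5]1[cH:12][cH:6][cH:3][cH:11][cH:8]1.N#C[CH2:9][CH2:13]C#N`: H6-C6 and C3-H3 have to break, and H6-C9 and H3-C13 have to form. As drawn, from left to right, this step is a transfer of two hydrogens from a dihydroarene to an alkene, drawn as one step. The molecule that hands over the hydrogens is `F[C:5]1=[CH:12][CH2:6][CH2:3][CH:11]=[CH:8]1`, a six-membered carbon ring with a fluorine on C5. Going round the ring from that carbon, C5 is double-bonded to C12, C12 is singly bonded to C6, C6 to C3 and C3 to C11, C11 is double-bonded to C8, and C8 is singly bonded to C5. The two ring double bonds, C5-C12 and C11-C8, are therefore joined through the single bond C8-C5, and C6 and C3 are neighbouring methylene carbons. C6 carries H6 and one further hydrogen, and C3 carries H3 and one further hydrogen; those further hydrogens stay where they are. Neither C6 nor C3 carries any group besides hydrogen, and C12 stands between C6 and the fluorine-bearing C5. The molecule that takes the hydrogens is `N#C/[CH:9]=[CH:13]\C#N`, an alkene drawn with its two cyano groups cis. C9 and C13 are its alkene carbons, and each bears one hydrogen and one cyano group. H6 goes to C9 and H3 goes to C13, and C9-C13 drops to a single bond. In the ring, C6-C3, C6-C12, C3-C11 and C8-C5 gain double-bond character, while C11-C8 and C5-C12, drawn double in the reactant, become bonds of a benzene ring. That ring is fluorobenzene, `Fc1ccccc1`, and the alkene has become `N#C[CH2:9][CH2:13]C#N`, in which C9 and C13 are methylene carbons, each bearing a cyano group. Both barriers are electronic energies in the gas phase, counted from the separated molecules, on geometries from B3LYP-D3(BJ)/def2-SVP. The barrier of this step: 20.5 kcal/mol at B3LYP-D3(BJ)/def2-SVP; 31.3 kcal/mol at ωB97M-V/def2-TZVP; the move, +10.8 kcal/mol. Over 33 steps of the class, computed alike, that change has a median of +11.4 kcal/mol; its middle eight tenths run from +10.8 kcal/mol to +11.9 kcal/mol: this step lies at the lower edge of that span. The barrier at B3LYP-D3(BJ)/def2-SVP with the class's median added came within 0.6 kcal/mol of the barrier at ωB97M-V/def2-TZVP in eight of ten or more of these steps: allow for as much on a next step of the class. On this step itself 20.5 kcal/mol with the median added gives 31.9 kcal/mol, 0.6 kcal/mol from the 31.3 kcal/mol at ωB97M-V/def2-TZVP: within that allowance; without the median added the miss is 10.8 kcal/mol; this step is itself among the 33 steps counted.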